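The part that moves is an amide link, where a carbonyl carbon meets a nitrogen that carries a hydrogen and an aromatic ring. The step, each time, is a rotation around the carbon-nitrogen bond of an N-aryl amide. I followed that turn in each compound of this set. Both geometries and energies are those of OrbMol v2, a neural network potential. The first is `O=C(Nc1cccc(-c2cnc3n2ccn[c:3]3[NH:4][C:1](c2cccc(Cl)c2Cl)=[O:5])c1)Nc1ccc(F)cc1F`, compound P. Here C1 carries O5 and a dichlorophenyl ring, and N4 sits on C3 of a fused bicyclic ring system. That ring system bears a phenyl ring, and a urea links this phenyl to a difluorophenyl ring at the far end. The second is `Cn1cc(C#N)n[c:9]1[NH:6][C:10](c1cc(C(N)=S)cc[n:7]1)=[O:8]`, compound Q. C10 carries O8 and a pyridine ring with a thioamide on it, and N7 is the ring nitrogen beside the carbon bearing C10. N6 sits on C9 of an imidazole ring with a methyl group and a cyano group. The third is `Oc1ccc(-c2ccccc2)c[c:14]1[NH:16][C:12](=[O:15])[CH2:17]/C=C/c1ccccc1`, compound R. C12 carries O15 and the methylene C17, which leads into a styryl chain. N16 sits on C14 of a phenol ring, with the hydroxyl beside C14 and a phenyl ring further round. How do the barriers rank across the set?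

Start with the fused ring system. The side of O5 of compound P is held by H4 before the turn and by C3 after the turn. C1-N4 of compound P is 1.38 Å before the turn, 1.45 Å in the transition structure and 1.38 Å after the turn. C3-N4 of compound P turns as well on the way. Gas-phase electronic energy is meant, measured from the starting form. The turn costs a climb of 10.7 kcal/mol to the saddle point for compound P. A single starting conformer stands behind each barrier. The second minimum of compound P sits 3.1 kcal/mol above the first.

Now the imidazole amide. The side of O8 of compound Q is held by C9 before the turn and by H6 after the turn. Before the turn C10-N6 of compound Q is 1.36 Å, at the saddle point 1.45 Å, after the turn 1.38 Å. H6···N7 of compound Q moves from 2.2 Å through 3.5 Å at the transition state to 3.8 Å. A turn about C9-N6 of compound Q comes with the motion. This turn costs a 21.6 kcal/mol barrier for compound Q. Counted from the start, the final form of compound Q is 5.0 kcal/mol higher. OrbMol v2 was fitted to ωB97M-V/def2-TZVPD.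

Last comes the phenol amide. C14 and H16 of compound R trade places: C14 is on the side of O15 before the turn, H16 after the turn. C12-N16 of compound R reads 1.45 Å in the transition structure, against 1.36 Å before the turn and 1.38 Å after the turn. The group joined through C12-C17 of compound R turns as well. The group joined through N16-C14 of compound R turns as well. The turn here costs a climb of 16.2 kcal/mol to the saddle point for compound R. The step of compound R ends 4.6 kcal/mol above its start. Each molecule has one located transition state here, and others may exist. Now set the barriers side by side. From the lowest barrier to the highest the order is compound P, compound R, compound Q. Read that order with the full drawings in front of you. The molecules differ in more than the groups next to the axis.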